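Start with the drawing and the groups on the reacting atoms: `C[Si](C)(C)/[CH:4]=[CH:8]/[CH2:6][O:3][C:2](C(Cl)(Cl)Cl)=[NH:5]>>C[Si](C)(C)[C@H:4]([CH:8]=[CH2:6])[NH:5][C:2](C(Cl)(Cl)Cl)=[O:3]`. On the left stands one open chain. C4 is an alkene carbon carrying a trimethylsilyl group and one hydrogen, and it is double-bonded to C8. C8 carries one hydrogen and has no other substituent. C6 is a methylene group next to that alkene, joined to C8 on one side and to O3 on the other. O3 ties this three-carbon allyl unit to C2. C2 carries the trichloromethyl group and is double-bonded to N5, and N5 carries one hydrogen. So the silicon group stands at one end of the allyl unit, O3 stands at the other end, and the trichloromethyl group sits on the carbon between O3 and N5.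

As drawn, from left to right, this step is a [3,3]-sigmatropic rearrangement of an allylic imidate to an amide (the Overman type).

Now the bookkeeping for the atoms that change. N5-C4 forms, and this puts the nitrogen on the carbon that bears the trimethylsilyl group. O3-C6 breaks, so the allyl unit comes away from oxygen at its methylene end. C2-O3 rises to a double bond, which gives the carbonyl group of the amide, and N5-C2 drops to a single bond. Along the carbon chain, C6-C8 rises to a double bond and C8-C4 drops to a single bond. That makes one bond formed, one broken and four changed in order.

On the right, C4 carries four different groups: the trimethylsilyl group, one hydrogen, N5 and a vinyl group made up of C8 and C6. It is drawn as a stereocentre. C6 is now the methylene end of that vinyl group. N5 keeps its hydrogen and is now the amide nitrogen, O3 is the carbonyl oxygen, and C2 keeps the trichloromethyl group. No atom leaves or joins, and no hydrogen changes its place, so reactant and product are isomers.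

The calculation followed the path from the saddle point down to both ends. At that saddle point N5, C2, O3, C6, C8 and C4 form a ring of six atoms, in a chair.

Energies are electronic, at B3LYP-D3(BJ)/def2-SVP in the gas phase, counted from the minimum at the reactant end of the path; how far a bond has come means the share made of its change in Wiberg bond order between the path's two ends. 28.8 kcal/mol is the barrier, -18.8 kcal/mol the reaction energy. The saddle point has N5-C4 at 2.25 Å (bond order 0.28) and O3-C6 at 2.01 Å (bond order 0.35). There the two forming and breaking bonds have come 46% of their way on the mean; in its class, 90 steps computed alike, the median is 45% and eight of ten lie between 43% and 48%: this step lies inside that span. Up to a reaction energy of -19.1 kcal/mol, their median, these steps make up the more downhill half, with saddle points at a median of 45%; the other half at 46%: within a point of each other: in this class the two halves do not part; this step is of the less downhill half. Three classes, computed alike and ordered by their median reaction energies, each with that median and, behind it, the median of how far the bonds have come at its saddle points: 67 steps of the kind an allylboration of an aldehyde: -36.4 kcal/mol, 38%; this step's own class, 90 steps: -19.1 kcal/mol, 45%; 382 steps of the kind an azide-tetrazole ring closure: +0.9 kcal/mol, 36%. In 0 of every 100 steps of this step's class the bond that stands in N5-C4's place is further along at the saddle point than the one in O3-C6's, in 92 the other way round; in 8 the two are level or no call can be made; in this step O3-C6 is the further along. In this step's class the bonds have come within 3 points of the class's median in eight of ten or more of the steps: so much to allow for on a next step of the class. At the more reliable ωB97M-V/def2-TZVP the median reaction energy for the azide-tetrazole ring closure would be about -5 kcal/mol in place of +0.9 kcal/mol, so over half of the steps counted for it are downhill, not uphill.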